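The bonds to be made and broken are named by the atom labels of the reaction as drawn, `F[B-:8](F)([CH2:6][CH:3]=[CH2:9])[N+:7](CC1OCCO1)=[CH2:5]>>F[B:8](F)[N:7](CC1OCCO1)[CH2:5][CH2:9][CH:3]=[CH2:6]`. As drawn, from left to right, this step is a transfer of the allyl group from boron to the imine carbon within the adduct of an allylborane with an imine, over a ring of six, giving an aminoborane. On the left stands one molecule bearing two formal charges, a negative one on B8 and a positive one on N7. N7 is joined by a double bond to C5, a methylene carbon. B8 holds the allyl group through C6, and in that group C9 is the methylene end of the double bond to C3. On the right stands one neutral molecule, with formal charges on neither B8 nor N7. C9-C5 forms, joining the terminal carbon of the allyl group to the imine carbon. C6-B8 breaks, leaving boron with three bonds. C3-C6 rises to a double bond, C9-C3 drops to a single bond, and N7-C5 drops to a single bond. The new chain on N7 runs through C5, C9 and C3 and ends in the methylene group at C6. Two fluorine atoms sit on B8. N7 carries a methylene group linked to a dioxolane ring, five-membered as drawn, with two oxygen atoms and three carbon atoms. The class is one in which one molecule becomes another; the level is B3LYP-D3(BJ)/def2-SVP in the gas phase, for geometries and harmonic frequencies too; the two reaction energies told here are taken between the reactant and the product, each at its lowest located minimum, as the product side's energy less the reactant side's. The electronic reaction energy of this step, -25.5 kcal/mol, becomes -23.4 kcal/mol with zero-point energy: the correction amounts to +2.1 kcal/mol. Every vibration keeps some energy even at absolute zero, its zero-point energy, and the correction is the change of that energy; no molecule is gained or lost here, so the correction reflects stiffer or softer vibrations, not more or fewer of them. Taking every class together, over 17,607 computed steps in which one molecule becomes another, none larger than 26 non-hydrogen atoms, the corrections centre on a median of 0.0 kcal/mol, with four in five between -0.9 kcal/mol and +1.9 kcal/mol; for a step whose class is not counted, that gives the rule by the count of molecules: the electronic reaction energy as it stands, margin 1.9 kcal/mol. Counting this class alone, 192 steps give a median correction of +1.8 kcal/mol, four in five between +1.5 kcal/mol and +2.1 kcal/mol; this step lies at the upper end of that range. The class's own rule puts the reaction energy with zero-point energy of a further step of the class at its electronic reaction energy plus 1.8 kcal/mol, margin 0.3 kcal/mol, and at least four in five of the counted corrections lie that near the median; what the margin covers is the correction's spread, not the error of a reaction energy. This step by the count of molecules: -25.5 kcal/mol unchanged, against -23.4 kcal/mol from the calculation, a gap of 2.1 kcal/mol, outside the count's margin of 1.9 kcal/mol. Worked with the class's median, -25.5 kcal/mol plus 1.8 kcal/mol comes to -23.7 kcal/mol, which lies 0.3 kcal/mol from the computed -23.4 kcal/mol, inside the class's margin of 0.3 kcal/mol; on this step the class's rule is the closer of the two.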